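What could the forecaster see? The drawn structures, the bonds that change, the level and the medium. What could it not see? Any number of the calculation.

The step is `CO[C:6]1=[C:8](OC)[C@@H:5](C(F)F)[C:9]1=O>>CO[C:6](/[C:8](OC)=[CH:5]\C(F)F)=[C:9]=O`.

The step drawn here, read from left to right, is an electrocyclic ring opening of a cyclobutenone to a vinylketene.

The drawn reactant is a four-membered ring of C5, C6, C8 and C9. C9 carries the carbonyl oxygen, C5 carries a hydrogen and the difluoromethyl group, and C6 and C8 each carry a methoxy group. Read across the arrow, C9-C5 breaks, C9-C6 rises to a double bond, C8-C5 rises to a double bond and C6-C8 drops to a single bond.

The forecaster reasoned toward three things: a barrier, a length for C9-C5 at the transition state, and the look of that transition state. The forecaster reasoned that the difluoromethyl group would turn inward as the ring opened, and it judged this an uncomfortable motion. The forecaster thought the two methoxy groups would assist somewhat. It expected the barrier at the higher end for this ring class. The forecaster assumed a typical stretch of C9-C5 beyond a normal single bond at the transition state. It reasoned from the twisting at C5 and the shift of bond order that the transition state would be central.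

How high, then, is the climb? The level is PBE0-D3(BJ)/def2-SVP//B3LYP-D3(BJ)/def2-SVP in the gas phase and the energies are given in free energy (low modes after Grimme, 1 M), unless something else is named; a barrier is counted from the reactant at its lowest located minimum. For the opening read from left to right, the calculation gives a 32.7 kcal/mol barrier in free energy (low modes after Grimme, 1 M) above the reactant at its lowest located minimum at PBE0-D3(BJ)/def2-SVP//B3LYP-D3(BJ)/def2-SVP in the gas phase. The blind forecast of 31.0 kcal/mol for the barrier in free energy (low modes after Grimme, 1 M) above the reactant at its lowest located minimum at PBE0-D3(BJ)/def2-SVP//B3LYP-D3(BJ)/def2-SVP in the gas phase came out 1.7 kcal/mol too low, which counts as a hit.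

And what separates the two sides of the arrow? The drawn step carries a reaction energy in free energy (low modes after Grimme, 1 M) between the separate, relaxed molecules of the two sides at PBE0-D3(BJ)/def2-SVP//B3LYP-D3(BJ)/def2-SVP in the gas phase that comes to 16.3 kcal/mol.

What lies between the two ends? The optimised transition state has a single imaginary frequency of 298i cm-1, and the path runs in one stage.

How long is the breaking bond at that saddle point? The calculation finds C9-C5 at 1.57 Å at the reactant end of the path and C9-C5 at 2.34 Å at the transition state. The forecast of 2.05 Å for C9-C5 came out 0.29 Å too short.

A length says nothing yet about charge or bonding, so two further questions remain: what happens on the two atoms of that bond, and how much bonding has shifted? Bond orders are Wiberg bond orders in the IAO basis and charges are IAO charges, at B3LYP-D3(BJ)/def2-SVP. The carbonyl carbon carries a charge of 0.33 e on C9 at the reactant end of the path and a charge of 0.37 e on C9 at the transition state. The carbon bearing the difluoromethyl group carries a charge of -0.19 e on C5 at the reactant end of the path and a charge of -0.30 e on C5 at the transition state.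

Now the bonds themselves. Around the ring stand a C9-C6 bond order of 1.37, a C8-C5 bond order of 1.35 and a C6-C8 bond order of 1.21. The breaking bond stands at a C9-C5 bond order of 0.28. C9-C5 has made 72% of its change in bond order. The blind forecast that the transition state would be central does not hold: this is a late transition state.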